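Methoxy member: `CC[C:1]#[N+:8][N-:9]C.CO[C:7](C)=[CH2:6]>>CC[C:1]1=[N:8][N:9](C)[C@:7](C)(OC)[CH2:6]1`. Acetyl member: `CC[C:1]#[N+:8][N-:9]C.CC(=O)[C:7](C)=[CH2:6]>>CC[C:1]1=[N:8][N:9](C)[C@@:7](C)(C(C)=O)[CH2:6]1`. Taken from left to right as drawn, each of the two reactions is a 1,3-dipolar cycloaddition of a nitrile imine to an alkene.

Both members start from the same nitrile imine: an ethyl group on C1, a methyl group on N9, C1 triple-bonded to N8, a positive charge on N8 and a negative one on N9. Its partner in both is an alkene with a terminal methylene, C6, double-bonded to C7, and C7 also carries a methyl group. The right-hand side of each is one molecule, a five-membered ring of C1, N8, N9, C7 and C6. Two bonds form, C1-C6 and N9-C7. C6-C7 drops to a single bond. C1-N8, a triple bond on the left-hand side, is a double bond in the ring. The charges on N8 and N9 are gone, and no bond is lost outright. The one group that is changed is the other substituent on C7: the methoxy member has a methoxy group there, bound through its oxygen, the acetyl member an acetyl group, bound through its carbonyl carbon. On both sides of each reaction that group stands on C7 itself, one of the atoms whose bonds change.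

The same structures, optimised at B3LYP-D3(BJ)/def2-SVP, are used for both kinds of energy, and the harmonic frequencies come from that level; the four reaction energies are computed at B3LYP-D3(BJ)/def2-SVP for the gas phase; reaction energies are ranked with their signs, the more negative being the lower, and not ranked at 1.0 kcal/mol or less apart; both reaction energies are defined alike: the difference between the separate, relaxed molecules of the two sides, with the left-hand side subtracted; each free energy is that of ideal gases at 1 atm and 298.15 K; where two molecules become one, the free motion of two is traded for vibration in one, and the entropy so lost puts the reaction energy in free energy above the electronic one. In electronic energy, -64.5 kcal/mol is computed as the reaction energy of the methoxy member, -63.6 kcal/mol as that of the acetyl member: a difference of 0.9 kcal/mol, too close to call. The methoxy member has a reaction energy of -45.1 kcal/mol in free energy, the acetyl member one of -44.0 kcal/mol; the difference comes to 1.1 kcal/mol, and the lower value belongs to the methoxy member. Run the acetyl member's reaction forwards and the methoxy member's backwards, on paper: the energy of that exchange is the acetyl member's reaction energy less the methoxy member's. As the kind of energy changes, the methoxy member's reaction energy shifts by +19.4 kcal/mol, the acetyl member's by +19.6 kcal/mol; that takes the difference from +0.9 kcal/mol to +1.1 kcal/mol: a change of 0.2 kcal/mol. From 178 reactions of this class 149 pairs were formed and counted: one reaction energy shifts by 19.2 kcal/mol and a pair's difference by 0.4 kcal/mol (median sizes); in eight pairs out of ten the difference changes by 0.8 kcal/mol at most; for the 101 pairs that can be ranked in electronic energy, the ranking in free energy is the same in 93, reversed in none and too close to call in 8; the pairs counted for the class include this pair. In the case of one more pair from this class, the difference in free energy can be put equal to the one in electronic energy, a rule that is off by 0.8 kcal/mol or less eight times out of ten; of the 101 ranked pairs the ranking survives in 93; a difference changes by 0.4 kcal/mol in the median, a reaction energy on its own shifts by 19.2 kcal/mol: at least twice as much; what is measured is the change of the kind of energy, not the error of the harmonic treatment. This pair: a change of 0.2 kcal/mol in the difference, within the 0.8 kcal/mol that covers eight pairs in ten; in electronic energy no lower member can be named, while in free energy the methoxy member lies lower.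

How often such an estimate holds was counted on some computed cases of the class; for further cases it may hold less often.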